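Question: for the rearrangement `COC(=O)[CH-:1][S@@+:7](C)[CH2:4][CH:2]=[CH2:6]>>COC(=O)[C@@H:1]([CH2:6][CH:2]=[CH2:4])[S:7]C`, what number is meant by the barrier, and how does it depend on the kind of energy quoted?

Answer. The bonds change within a ring of five atoms: C1, S7, C4, C2 and C6. In the reactant `COC(=O)[CH-:1][S@@+:7](C)[CH2:4][CH:2]=[CH2:6]` the carbon C1 carries a formal negative charge and stands next to S7, which carries the formal positive charge. S7 also holds the allyl chain through C4, and the chain runs on over C2 to the terminal methylene C6. C6-C1 forms. C4-S7 breaks. C2-C4 rises to a double bond. C6-C2 drops to a single bond. The product `COC(=O)[C@@H:1]([CH2:6][CH:2]=[CH2:4])[S:7]C` has a neutral sulfur with two carbon neighbours, and C1 has become a stereocentre bearing the allyl group, the methylthio group and the ester group. All of this passes over one saddle point. How high does that saddle point lie, and which of the several correct numbers is being quoted?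

A convention comes before any value: what follows is electronic energy at ωB97M-V/def2-TZVP on geometries from B3LYP-D3(BJ)/def2-SVP in the gas phase wherever nothing else is named, with each barrier counted from the reactant at its lowest located minimum. On that footing the calculation gives a 17.3 kcal/mol barrier in electronic energy above the reactant at its lowest located minimum at ωB97M-V/def2-TZVP//B3LYP-D3(BJ)/def2-SVP in the gas phase.

The further contributions are taken one at a time. According to the calculation, going from electronic energy to electronic energy with zero-point energy lowers the barrier by 1.1 kcal/mol. According to the same calculation, going from electronic energy to enthalpy lowers the barrier by 1.3 kcal/mol. What does the free energy give? The calculation gives a 16.5 kcal/mol barrier in free energy (harmonic, 1 atm) above the reactant at its lowest located minimum at ωB97M-V/def2-TZVP//B3LYP-D3(BJ)/def2-SVP in the gas phase. The low modes can be handled in another way, and then the calculation gives a 16.4 kcal/mol barrier in free energy (low modes after Grimme, 1 atm) above the reactant at its lowest located minimum at ωB97M-V/def2-TZVP//B3LYP-D3(BJ)/def2-SVP in the gas phase.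

One convention remains. The standard state of a free energy for dissolved species is a fixed reference concentration of one mole per litre for every species, in place of the reference pressure used for gases. Only one molecule enters this step and only one leaves it. With that reference, going from electronic energy to free energy (harmonic, 1 M) moves the barrier by 0.8 kcal/mol, which counts as about the same.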